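Which bonds have to be made and which broken, label by label, in `COC(=O)[C:5]1=[C:8](c2ccc(F)cc2)[O:4][C:10](=[O:9])[C:1]1=[O:3]>>COC(=O)[C:5]([C:8](c1ccc(F)cc1)=[O:4])=[C:1]=[O:3].[C-:10]#[O+:9]`?

As drawn, from left to right, this step is a loss of carbon monoxide from a furan-2,3-dione to an alpha-oxoketene.

Two bonds break, O4-C10 and C10-C1, and both of them end at C10. Note to self: the drawing has no new bond between atoms that start apart, and everything else on the product side is a change of bond multiplicity between atoms already joined.

The reactant, `COC(=O)[C:5]1=[C:8](c2ccc(F)cc2)[O:4][C:10](=[O:9])[C:1]1=[O:3]`, is one molecule built on a five-membered ring of four carbons and one oxygen. In the ring, C10 is a carbonyl carbon with O9 as its oxygen, tied to the ring oxygen O4 on one side and to C1 on the other. C1 is a second carbonyl carbon, with O3 as its oxygen. C5 and C8 are the two ring carbons joined by the carbon-carbon double bond. C5 carries the methyl ester group and C8 the para-fluorophenyl group.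

The right-hand side has two molecules and the ring is gone. The small one, `[C-:10]#[O+:9]`, is carbon monoxide, made of C10 and O9 alone and drawn with a formal minus on C10 and a formal plus on O9. C10-O9 rises to a triple bond. The open-chain one, `COC(=O)[C:5](=[C:1]=[O:3])[C:8](=[O:4])c1ccc(F)cc1`, is the alpha-oxoketene. C1-C5 rises to a double bond, which gives the ketene unit running C5, C1, O3. O4-C8 rises to a double bond, and O4 is the ketone oxygen on C8. C5-C8 drops to a single bond.

Both reaction energies are taken between the separate, relaxed molecules of the two sides, the reactant side's energy being taken off the product side's; in this class one molecule becomes two; geometries, harmonic frequencies and energies are all computed at B3LYP-D3(BJ)/def2-SVP in the gas phase; 298.15 K, every species an ideal gas at 1 atm.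

For this step the calculation gives a reaction energy of 22.0 kcal/mol in electronic energy and of 6.2 kcal/mol in free energy: its correction is -15.8 kcal/mol.

By itself the entropy term is -13.1 kcal/mol: each of the two products has translation and rotation of its own, where the one reactant had a single share; the rest of the correction, -2.7 kcal/mol, is zero-point energy and thermal enthalpy.

Over 8,144 computed steps of every class in which one molecule becomes two (up to 24 non-hydrogen atoms), the middle one of the corrections is -15.1 kcal/mol; four in five stay between -17.1 kcal/mol and -13.3 kcal/mol; without a class to go by, the estimate is the electronic reaction energy less 15.1 kcal/mol, give or take 2.0 kcal/mol. The margin is too narrow for some kinds of splitting, though, which take off about 18 kcal/mol.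

The 350 steps counted for this class have their median correction at -15.7 kcal/mol, and four in five of the corrections lie between -16.2 kcal/mol and -14.9 kcal/mol; this step lies inside that range.

To estimate the reaction energy in free energy of a further step of this class, take 15.7 kcal/mol off its electronic reaction energy and allow 0.8 kcal/mol, as far as that range reaches from the median; neither margin says how accurate a reaction energy is at this level: each measures the spread of the correction.

For this step the coarser estimate is 6.9 kcal/mol, the computed value 6.2 kcal/mol: 0.7 kcal/mol away, inside the coarser rule's margin of 2.0 kcal/mol.

Worked with the class's median, 22.0 kcal/mol less 15.7 kcal/mol comes to 6.3 kcal/mol, 0.1 kcal/mol from the computed 6.2 kcal/mol, inside the class's margin of 0.8 kcal/mol; on this step the class's rule is the closer of the two. On the same geometries the more reliable ωB97M-V/def2-TZVP gives this step an electronic reaction energy of +11.9 kcal/mol. In free energy that makes -3.9 kcal/mol, which is downhill, not uphill.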